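`c1(F)ccccc1-n1c2[n:7]cc(Cl)cc2nn1.C[CH2:4][Br:2]`

Two bonds concern us here, N7-C4 and C4-Br2, in `c1(F)ccccc1-n1c2[n:7]cc(Cl)cc2nn1.C[CH2:4][Br:2]>>c1cccc(F)c1-n1c2[n+:7](cc(Cl)cc2nn1)[CH2:4]C.[Br-:2]`. N7-C4 forms and C4-Br2 breaks. The drawing shows a substitution of halide by the ring nitrogen of a pyridine-type heteroarene.

Let us read what surrounds the reacting atoms. N7 is a ring nitrogen with two carbon neighbours. One of them carries a hydrogen. The other is a fusion carbon shared with the triazole ring, and that carbon is bonded to the triazole nitrogen bearing the fluorinated phenyl ring. The chlorine stands on the ring carbon next to the hydrogen-bearing neighbour of N7. Neither the chlorine nor the fluorine is bonded to a reacting atom. C4 is a methylene carbon carrying a methyl group and the bromine. In the product N7 bears a formal positive charge, and bromide stands apart as an anion.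

How long are the two bonds at the transition state, and how straight is the line through N7, C4 and Br2? In the reactant we read C4-Br2 measuring 1.96 Å at the path's start. The optimised saddle point has lengths of 1.89 Å for N7-C4 and 2.60 Å for C4-Br2 in the transition state, with N7-C4-Br2 at 164° at the saddle. On the product side we find an N7-C4 separation of 1.50 Å at the product end of the path.

Now we need a measure of bonding. Here charges and Wiberg bond orders are those of GFN2-xTB. What do our two bonds look like in those terms? The saddle point carries a bond order of 0.46 for N7-C4 at the saddle point and a bond order of 0.40 for C4-Br2.

Which partner gives electrons? In the calculation the substrate has given up charge at the transition state, and the bromoethane has taken up charge at the transition state.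

How large is the barrier? The zero is the separate molecules, with gas-phase electronic energy, except where stated. The neural network potential OrbMol v2 produced both geometries and energies. For our step the calculation shows a 32.6 kcal/mol barrier. The path began from a single starting conformer. The potential stands in for ωB97M-V/def2-TZVPD.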